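`C[C@H:1](Br)[C:2](=[O:5])[CH:8]=[N+:9]=[N-:7]`

C1-C8 has to be made, and C1-C2 and C8-N9 have to be broken, in this reaction: `C[C@H:1](Br)[C:2](=[O:5])[CH:8]=[N+:9]=[N-:7]>>C[C@H:1](Br)[CH:8]=[C:2]=[O:5].[N:9]#[N:7]`. As drawn, from left to right, this step is a Wolff rearrangement.

The reactant is an open-chain diazo ketone. C2 is the ketone carbon: it carries O5 by a double bond, and single bonds run from it to C1 and to C8. C1 is a stereocentre bearing a methyl group, a bromine atom and one hydrogen, and all three stay on C1 on both sides of the arrow. C8 bears one hydrogen and is drawn with a double bond to N9, and N9 in turn has a double bond to N7. The formal charges sit at this end of the molecule: plus on N9, minus on N7.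

The substituted carbon C1 changes its partner. C1-C2 breaks and C1-C8 forms, so C1 passes from the ketone carbon to the neighbouring carbon, and the stereocentre is written with the same sense in the product. In the same step C8-N9 breaks, and N9 and N7 leave as dinitrogen, a neutral molecule of its own, drawn with a triple bond between them. C2-C8 rises to a double bond. The product `C[C@H:1](Br)[CH:8]=[C:2]=[O:5]` is a ketene: C8 now bears C1, its hydrogen and a double bond to C2, and C2 has a second double bond, the one to O5. Neither product carries a formal charge.

Barriers from the reactant at its lowest located minimum, in electronic energy, in the gas phase, on geometries optimised at B3LYP-D3(BJ)/def2-SVP. From B3LYP-D3(BJ)/def2-SVP to B3LYP-D3(BJ)/def2-TZVP this step's barrier goes from 45.4 kcal/mol to 39.6 kcal/mol: by -5.8 kcal/mol. In its class, 97 steps computed alike, the same change comes to -5.7 kcal/mol in the median and to between -6.3 kcal/mol and -4.9 kcal/mol in eight of ten: this step lies inside that span. What to allow for on a next step of this class computed alike: 0.8 kcal/mol around the barrier at B3LYP-D3(BJ)/def2-SVP with the class's median added, as in eight of ten or more of these steps. Held against this step: the sum, 39.7 kcal/mol, lies 0.1 kcal/mol from the barrier at B3LYP-D3(BJ)/def2-TZVP, 39.6 kcal/mol: inside the allowance.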